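As drawn in `[CH:5]#[N+:1][NH-:4].CC[C:2]#[C:9]C(=O)OC>>CC[c:2]1[cH:5][n:1][nH:4][c:9]1C(=O)OC`, an ethyl group sits on C2 of the alkyne and a methyl ester group, joined through its carbonyl carbon, sits on C9, the other end of the same triple bond. Neither alkyne carbon carries a hydrogen. In the other partner, C5 bears one hydrogen and is triply bonded to N1, which carries the formal positive charge; N4, joined to N1, bears one hydrogen and the formal negative charge. As drawn, from left to right, this step is a 1,3-dipolar cycloaddition of a nitrile imine to an alkyne.

The nitrile imine is a chain of three heavy atoms, C5, N1 and N4, and its two end atoms are the ones that meet the alkyne. The two alkyne carbons bear different groups, so the pairing of ends is a feature of the drawing: C5 meets C2, the carbon with the ethyl group, and N4 meets C9, the carbon with the ester group. Two bonds form, C5-C2 and N4-C9. C5-N1 drops to a double bond, and C2-C9 drops to a double bond. N1 remains bonded to N4. No bond of the ethyl group or the ester group appears among the changes. At the saddle point the reacting atoms C5, N1, N4, C9 and C2 form a ring of five atoms. New in the product is a ring closed by the two new bonds: C2 bears the ethyl group, C9 the ester group, C5 and N4 one hydrogen each, and N1 no hydrogen, and the formal charges of the nitrile imine are gone.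

On geometries from B3LYP-D3(BJ)/def2-SVP throughout: electronic energies in the gas phase, with barriers from the separated molecules. This step's barrier reads 4.0 kcal/mol at B3LYP-D3(BJ)/def2-SVP and 6.4 kcal/mol at B3LYP-D3(BJ)/def2-TZVP, a move by +2.4 kcal/mol. Among the 103 steps of its class computed alike the median move is +2.5 kcal/mol; between +2.0 kcal/mol and +3.6 kcal/mol lie eight of ten: this step lies inside that span. In eight of ten or more of these steps the class's median, added to the barrier at B3LYP-D3(BJ)/def2-SVP, gave the barrier at B3LYP-D3(BJ)/def2-TZVP to within 1.1 kcal/mol: on a next step of the class computed alike allow for that much. On this step itself 4.0 kcal/mol with the median added gives 6.5 kcal/mol, 0.1 kcal/mol from the 6.4 kcal/mol at B3LYP-D3(BJ)/def2-TZVP: within that allowance; with nothing added the two barriers lie 2.4 kcal/mol apart; this step is itself among the 103 steps counted.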